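Begin with what the drawing shows, and ask of it only what it can answer. One reactant is `O=C1CC[N+:4](=[CH2:1])[N-:9]1`, a five-membered ring that holds N4 and N9 side by side. C1 is a methylene end, double-bonded to N4, which carries the positive formal charge. N9 carries the negative formal charge and stands next to the carbonyl group of the ring. The other reactant is `C[C:5]#[C:8]C1CCC1`, with a triple bond between C5 and C8, a methyl group on C5 and a cyclobutyl group on C8.

What has to be settled first? C1 and N9 must each bond to one alkyne carbon, and the two alkyne carbons differ, which allows two pairings. Path 1 forms C1-C5 and N9-C8 and gives `C[C:5]1=[C:8](C2CCC2)[N:9]2C(=O)CC[N:4]2[CH2:1]1`. Path 2 forms C1-C8 and N9-C5 and gives `C[C:5]1=[C:8](C2CCC2)[CH2:1][N:4]2CCC(=O)[N:9]12`. On both paths C1-N4 drops to a single bond, and the triple bond C5-C8 becomes a double bond. Does it make a difference whether C8, with its cyclobutyl group, ends up bonded to N9 or to C1?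

What would the structures lead one to expect? The forecaster reasoned that the cyclobutyl group would be a somewhat stronger donor than the methyl group. It thought that this would push the larger frontier-orbital coefficient of the alkyne onto C5. The forecaster argued that C5 should then pair with the electron-poor end C1. It reasoned that the cyclobutyl group would sit more easily near N9, at the later and longer contact, than at the tight contact with C1. The forecaster expected that path 1 would have the lower barrier.

Energies are given in electronic energy at ωB97M-V/def2-TZVP//B3LYP-D3(BJ)/def2-SVP in the gas phase and a barrier is counted from the separated molecules, unless something else is named. The blind forecast that path 1 would have the lower barrier does not hold: the barrier in electronic energy above the separated molecules at ωB97M-V/def2-TZVP//B3LYP-D3(BJ)/def2-SVP in the gas phase on path 1, 10.2 kcal/mol, and that on path 2, 10.2 kcal/mol, are about the same. Put as a single gap, the barrier in electronic energy above the separated molecules at ωB97M-V/def2-TZVP//B3LYP-D3(BJ)/def2-SVP in the gas phase of path 2 and that of path 1 lie 0.0 kcal/mol apart, which counts as about the same. On that gap, path 2 and path 1 lie too close to name a winner.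

The next thing to ask is how the two transition states compare in structure, and that needs a definition. By bond order is meant the Wiberg bond order in the IAO basis, by charge the IAO charge, at B3LYP-D3(BJ)/def2-SVP. As to how far each path has come at its transition state, the transition state is early in both paths. Set side by side, the two paths are about the same in the mean share of their change in bond order that the two forming bonds have made, the charge on C1, the charge on N9 and the synchronicity, all at the transition state.

The atoms that swap partners between the paths are C5 and C8. What charges do they carry at the transition state? Path 1 shows a charge of -0.10 e on C5 at the transition state of path 1 and a charge of 0.00 e on C8. Path 2 shows a charge of -0.11 e on C8 at the transition state of path 2 and a charge of 0.01 e on C5.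

Do the two products tell the paths apart? The reaction energy in electronic energy between the separate, relaxed molecules of the two sides at ωB97M-V/def2-TZVP//B3LYP-D3(BJ)/def2-SVP in the gas phase on path 1, -57.7 kcal/mol, and that on path 2, -58.3 kcal/mol, are about the same.

One check remains: what do the two barriers come to at the level used for the geometries? The barrier in electronic energy above the separated molecules at B3LYP-D3(BJ)/def2-SVP in the gas phase on path 1, 5.3 kcal/mol, and that on path 2, 5.5 kcal/mol, are about the same.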